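Student: What changes in this step, bond by bond, and what becomes of its barrier between two kinds of calculation?

Tutor: Look at the groups on the reacting atoms in the drawing: `O=[S:4]1(=O)[CH2:5][CH:1]=[C:7](c2ncco2)[C@@H:9]1c1ccccc1>>O=[S:4]=O.c1ccc(/[CH:9]=[C:7](/c2ncco2)[CH:1]=[CH2:5])cc1`. As drawn, from left to right, this step is a cheletropic loss of sulfur dioxide from a 3-sulfolene to a diene.

The reactant is a five-membered ring of S4, C5, C1, C7 and C9. S4 is the sulfur; it carries two doubly bonded oxygens, and its two ring bonds go to C5 and C9. C5 is a methylene carbon with two hydrogens and no substituent. C9 bears one hydrogen and a phenyl ring, and the drawing fixes it as a stereocentre. C7, its neighbour in the ring, carries an oxazole ring, joined through the oxazole carbon that stands between the nitrogen and the oxygen. C1 bears one hydrogen and is joined to C7 by the one carbon-carbon double bond of the five-membered ring. So the two carbons on sulfur differ as drawn: C5 is bare, and C9 has the phenyl ring with the oxazole on its neighbour.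

Two bonds break: C5-S4 and C9-S4. S4 leaves with its two oxygens as sulfur dioxide, `O=S=O`. Along the carbon chain, C5-C1 rises to a double bond, C7-C9 rises to a double bond, and C1-C7 drops to a single bond. The diene `[CH2:5]=[CH:1]/[C:7](=[CH:9]\c1ccccc1)c1ncco1` is an open chain with C5 as its methylene end. C9 now bears the phenyl ring, one hydrogen and a double bond to C7, and it is no stereocentre in the diene. Neither the phenyl ring nor the oxazole ring changes any bond.

Barriers from the reactant at its lowest located minimum, in electronic energy, in the gas phase, on geometries optimised at B3LYP-D3(BJ)/def2-SVP. This step's barrier reads 31.0 kcal/mol at M06-2X/def2-TZVP and 34.0 kcal/mol at ωB97M-V/def2-TZVP, a move by +3.0 kcal/mol. In its class, 477 steps computed alike, the same change comes to +2.1 kcal/mol in the median and to between +1.7 kcal/mol and +2.7 kcal/mol in eight of ten: this step lies over the upper end of that span. A next step of this class computed alike: its barrier at M06-2X/def2-TZVP plus the class's median, give or take 0.6 kcal/mol, is what to expect at ωB97M-V/def2-TZVP: it held in eight of ten or more of these steps. This step's own sum, 33.1 kcal/mol, misses its barrier at ωB97M-V/def2-TZVP by 0.9 kcal/mol: more than the allowance.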